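Begin with what is drawn: `COC(=O)[CH-:9][N+:8](=O)[O-].N#C/[CH:6]=[CH:4]/C#N>>COC(=O)[C@@H:9]([N+:8](=O)[O-])[C@H:6](C#N)[CH:4]=C=[N-]`. C9 carries the ester group and the nitro group, whose nitrogen is N8, and C9 bears the formal negative charge. C6 and C4 are joined by a double bond, and each of them carries one cyano group. On the right, C9-C6 is a new bond and C6-C4 drops to a single bond. The formal negative charge now stands on the terminal nitrogen of the cyano group on C4, that group's carbon-nitrogen triple bond drops to a double bond, and C4 is doubly bonded to that group's carbon. The step drawn here, read from left to right, is a conjugate addition to an unsaturated nitrile.

A sceptic wants the open questions named. How much energy does it take to reach the saddle point of this step? Which kind of energy is meant, and counted from where? Does the number stay the same when another functional prices the same structures? And where does the step end, relative to where it began?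

Every figure needs its terms. The level is ωB97M-V/def2-TZVP//B3LYP-D3(BJ)/ma-def2-SVP (with p functions on hydrogen) in a conductor-like polarizable continuum model of dimethyl sulfoxide and the energies are given in electronic energy, unless something else is named; a barrier is counted from the separated molecules; the geometries were optimised in that medium too. With those terms fixed, what does it cost to reach the point where C9-C6 forms? The calculation puts the step at a barrier of 7.2 kcal/mol in electronic energy above the separated molecules at ωB97M-V/def2-TZVP//B3LYP-D3(BJ)/ma-def2-SVP (with p functions on hydrogen) in a conductor-like polarizable continuum model of dimethyl sulfoxide.

Does that figure belong to the saddle point alone, or also to the functional that priced it? The test is to hold the structures still and change only the method behind the energy. With the saddle point and the minima on both sides kept as optimised at B3LYP-D3(BJ)/ma-def2-SVP (with p functions on hydrogen), the barrier in electronic energy above the separated molecules in a conductor-like polarizable continuum model of dimethyl sulfoxide comes to 7.3 kcal/mol at B3LYP-D3(BJ)/ma-def2-SVP (with p functions on hydrogen), 7.9 kcal/mol at M06-2X/def2-TZVP, 3.9 kcal/mol at PBE0-D3(BJ)/def2-TZVP, 8.2 kcal/mol at ωB97X-D/def2-TZVP and 7.2 kcal/mol at ωB97M-V/def2-TZVP.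

One question remains: what lies at the other end of the path? The step ends with a 4.1 kcal/mol reaction energy in electronic energy between the minima at the two ends of the path at ωB97M-V/def2-TZVP//B3LYP-D3(BJ)/ma-def2-SVP (with p functions on hydrogen) in a conductor-like polarizable continuum model of dimethyl sulfoxide. The same path shows a 9.3 kcal/mol reaction energy in electronic energy between the minima at the two ends of the path at B3LYP-D3(BJ)/ma-def2-SVP (with p functions on hydrogen) in a conductor-like polarizable continuum model of dimethyl sulfoxide.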